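`CN(C)C[CH:7](O)[OH:6]`

Two hydroxyl groups, a hydrogen and a methylene carbon sit on C7 of the reactant, and the methylene carbon in turn bears a dimethylamino group: `CN(C)C[CH:7](O)[OH:6]>>CN(C)C[C:7](O)=[O:6].[H][H]`.

A hydrogen-hydrogen bond forms, a carbon-hydrogen bond breaks, a hydrogen-oxygen bond breaks and a carbon-oxygen single bond becomes a double bond: this step and the other members of its class, steps that start from one molecule, taken from two public data sets and computed anew, share this pattern of bonds. The class takes in which changing bonds share an atom and leaves out all else in a structure; in size the members go up to 9 non-hydrogen atoms.

The reactant is a geminal diol whose chain ends in a tertiary amine. The nitrogen of that amine carries two methyl groups and the methylene carbon, and two bonds separate it from C7. One of the two hydroxyl groups is the reacting one: its oxygen is O6 and its hydrogen is H6, while H7 is the hydrogen on C7. In the reactant C7-O6 is a single bond, and H7 and H6 stand on its two ends. C7-H7 breaks and O6-H6 breaks, and H6-H7 forms. At the saddle point the reacting atoms C7, O6, H6 and H7 form a ring of four atoms. The products are a molecule of dihydrogen, made of H6 and H7, and a carboxylic acid: C7-O6 rises to a double bond, and C7 now bears O6, the hydroxyl group and the methylene carbon.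

The two barriers told here count from the minimum at the reactant end of the path; in this class one molecule passes through the saddle point; all at B3LYP-D3(BJ)/def2-SVP, geometries and harmonic frequencies too, as an ideal gas at 298.15 K and 1 atm. To the electronic barrier are added the changes in zero-point energy and thermal enthalpy and the entropy term, which is minus the temperature times the change in entropy. For this step the calculation gives 69.2 kcal/mol in electronic energy and 63.8 kcal/mol in free energy: its correction is -5.4 kcal/mol. 102 steps of the class are counted: their median correction is -5.9 kcal/mol, and four of five run from -6.9 kcal/mol to -5.4 kcal/mol; this step's correction lies at the upper end of that range. A margin of 1.0 kcal/mol around the electronic barrier less 5.9 kcal/mol took in at least four in five of these steps: keep it for a further step. What the median correction gives here, 63.3 kcal/mol, misses the computed 63.8 kcal/mol by 0.5 kcal/mol: inside the margin.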